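In `C/[N+:7]([CH2-:1])=[CH:2]\C#N.FC(F)(F)C(F)(F)[CH:6]=[CH2:3]>>C[N:7]1[CH2:1][CH2:3][C@@H:6](C(F)(F)C(F)(F)F)[C@@H:2]1C#N` the bonds to be made are C2-C6 and C1-C3, and none has to be broken. The step drawn here, read from left to right, is a 1,3-dipolar cycloaddition of an azomethine ylide to an alkene.

The ylide `[CH2-:1]/[N+:7](C)=[CH:2]/C#N` offers a chain of three atoms, C1, N7 and C2. C1 is a methylene end that carries the formal negative charge and two hydrogens. N7, in the middle of the chain, carries the formal positive charge and a methyl group, and it is drawn with a double bond to C2. C2 bears one hydrogen and the cyano group. The two formal charges cancel, and the molecule as a whole is neutral.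

The alkene `[CH2:3]=[CH:6]C(F)(F)C(F)(F)F` offers two carbons. C3 is a terminal methylene, and C6 bears one hydrogen and the pentafluoroethyl group. All five fluorines sit on the two carbons of that group, and no bond to them changes. The cyano group and the methyl group on N7 also keep their bonds.

C2-C6 forms between the two carbons that bear substituents, and C1-C3 forms between the two methylene carbons. C6-C3 and N7-C2 each drop to a single bond. The saddle point of this step has the exo shape.

The product `C[N:7]1[CH2:1][CH2:3][C@@H:6](C(F)(F)C(F)(F)F)[C@@H:2]1C#N` holds a new five-membered ring of one nitrogen and four carbons. N7 is now a neutral ring nitrogen, and C2 and C6 are neighbouring stereocentres, drawn with a defined configuration, that bear the cyano group and the pentafluoroethyl group.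

The geometries come from B3LYP-D3(BJ)/def2-SVP; the barriers, electronic energies in the gas phase, count from the complex of the two partners. The barriers here count from the complex to which the two molecules first bind: at B3LYP-D3(BJ)/def2-SVP it lies 7.9 kcal/mol below them, and from them the barrier would read -6.7 kcal/mol, a negative number. Keep basis-set superposition in mind: with a double-zeta basis, partners that sit close use each other's basis functions, so the complex and the saddle point both come out a few kcal/mol too low relative to the separated molecules.

This step's barrier reads 1.2 kcal/mol at B3LYP-D3(BJ)/def2-SVP and 2.4 kcal/mol at ωB97M-V/def2-TZVP, a move by +1.2 kcal/mol. Among the 308 steps of its class computed alike the median move is +1.5 kcal/mol; between +0.4 kcal/mol and +2.5 kcal/mol lie eight of ten: this step lies inside that span. What to allow for on a next step of this class computed alike: 1.1 kcal/mol around the barrier at B3LYP-D3(BJ)/def2-SVP with the class's median added, as in eight of ten or more of these steps. For this step too the sum came within the allowance: 2.7 kcal/mol, 0.3 kcal/mol from its barrier at ωB97M-V/def2-TZVP; taken as it is, the barrier at B3LYP-D3(BJ)/def2-SVP misses that at ωB97M-V/def2-TZVP by 1.2 kcal/mol; this step is itself among the 308 steps counted.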